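Two bonds have to be made in `Br[C:1]([CH:5]=[CH2:2])=[CH2:4].Brc1ccc(C[CH:6]=[O:3])cc1>>Brc1ccc(C[C@H:6]2[CH2:4][C:1](Br)=[CH:5][CH2:2][O:3]2)cc1`: C4-C6 forms and C2-O3 forms. No bond breaks outright. In the diene `[CH2:2]=[CH:5][C:1](=[CH2:4])Br`, C4 and C2 are the two methylene ends, C1 carries the bromine and C5 carries a hydrogen. The partner `[O:3]=[CH:6]Cc1ccc(Br)cc1` brings the carbon-oxygen double bond C6-O3, with the bromophenyl ring one carbon away from C6. Now read the drawn product `Br[C:1]1=[CH:5][CH2:2][O:3][C@@H:6](Cc2ccc(Br)cc2)[CH2:4]1`. C6-O3 drops to a single bond, C4-C1 and C5-C2 drop to single bonds, and C1-C5 rises to a double bond. Its new ring holds six atoms, O3, C6, C4, C1, C5 and C2, and the bromine stays on C1. As drawn, from left to right, this step is a hetero-Diels-Alder reaction of a diene with a heterodienophile.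

When planning this step, I ask two things. How high is it, and how far does that number differ from one level to another? The saddle point and the minima on both sides were optimised at B3LYP-D3(BJ)/def2-SVP, and every other level here is a single point on those structures. At the saddle point the reacting atoms form a ring of six atoms, in an endo arrangement. The level is B3LYP-D3(BJ)/def2-SVP in the gas phase, the energies are given in electronic energy and a barrier is counted from the separated molecules, unless something else is named.

The optimised saddle point starts us off with a 17.2 kcal/mol barrier above the separated molecules, in electronic energy at B3LYP-D3(BJ)/def2-SVP in the gas phase. Taken to another level, this step costs a 26.8 kcal/mol barrier above the separated molecules, in electronic energy at B3LYP/def2-SVP//B3LYP-D3(BJ)/def2-SVP in the gas phase. The next figure for the diene and its partner is a 26.1 kcal/mol barrier above the separated molecules, in electronic energy at B3LYP/6-31G(d)//B3LYP-D3(BJ)/def2-SVP in the gas phase. Then comes a 21.2 kcal/mol barrier above the separated molecules, in electronic energy at B3LYP-D3(BJ)/def2-TZVP//B3LYP-D3(BJ)/def2-SVP in the gas phase. The same saddle point also carries a 19.9 kcal/mol barrier above the separated molecules, in electronic energy at M06-2X/6-31G(d)//B3LYP-D3(BJ)/def2-SVP in the gas phase. The series closes with an 18.4 kcal/mol barrier above the separated molecules, in electronic energy at PBE0-D3(BJ)/def2-TZVP//B3LYP-D3(BJ)/def2-SVP in the gas phase.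

What about the whole step, from the two starting molecules to the product? The calculation finds a reaction energy that comes to -30.1 kcal/mol between the separate, relaxed molecules of the two sides, in electronic energy at B3LYP-D3(BJ)/def2-SVP in the gas phase. Two other levels give a reaction energy that comes to -24.1 kcal/mol between the separate, relaxed molecules of the two sides, in electronic energy at B3LYP/def2-SVP//B3LYP-D3(BJ)/def2-SVP in the gas phase and a reaction energy that comes to -24.2 kcal/mol between the separate, relaxed molecules of the two sides, in electronic energy at B3LYP/6-31G(d)//B3LYP-D3(BJ)/def2-SVP in the gas phase. Then come a reaction energy that comes to -22.8 kcal/mol between the separate, relaxed molecules of the two sides, in electronic energy at B3LYP-D3(BJ)/def2-TZVP//B3LYP-D3(BJ)/def2-SVP in the gas phase and a reaction energy that comes to -36.5 kcal/mol between the separate, relaxed molecules of the two sides, in electronic energy at M06-2X/6-31G(d)//B3LYP-D3(BJ)/def2-SVP in the gas phase. The product side closes with a reaction energy that comes to -33.2 kcal/mol between the separate, relaxed molecules of the two sides, in electronic energy at PBE0-D3(BJ)/def2-TZVP//B3LYP-D3(BJ)/def2-SVP in the gas phase.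

How far does each barrier stand from the one at the level that found the structures? Starting with the dispersion term, at B3LYP-D3(BJ)/def2-SVP, in electronic energy, the D3(BJ) dispersion term lowers the barrier, counted from the separated molecules, by 9.6 kcal/mol. Then, going from B3LYP-D3(BJ)/def2-SVP to B3LYP/6-31G(d)//B3LYP-D3(BJ)/def2-SVP, in electronic energy in the gas phase, raises the barrier, counted from the separated molecules, by 8.9 kcal/mol. Next, going from B3LYP-D3(BJ)/def2-SVP to B3LYP-D3(BJ)/def2-TZVP//B3LYP-D3(BJ)/def2-SVP, in electronic energy in the gas phase, raises the barrier, counted from the separated molecules, by 4.0 kcal/mol. After that, going from B3LYP-D3(BJ)/def2-SVP to M06-2X/6-31G(d)//B3LYP-D3(BJ)/def2-SVP, in electronic energy in the gas phase, raises the barrier, counted from the separated molecules, by 2.7 kcal/mol. And finally, going from B3LYP-D3(BJ)/def2-SVP to PBE0-D3(BJ)/def2-TZVP//B3LYP-D3(BJ)/def2-SVP, in electronic energy in the gas phase, raises the barrier, counted from the separated molecules, by 1.2 kcal/mol.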